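`C[C@H:2]1[CH:9]=[C:6](C2CCCC2)[CH2:3][C:4](=O)[O:1]1`

A methyl group sits on C2 and a cyclopentyl group on C6, both reacting atoms of the ring drawn on the left: `C[C@H:2]1[CH:9]=[C:6](C2CCCC2)[CH2:3][C:4](=O)[O:1]1>>C/[CH:2]=[CH:9]/[C:6](C1CCCC1)=[CH2:3].O=[C:4]=[O:1]`. The step drawn here, read from left to right, is a retro-hetero-Diels-Alder loss of carbon dioxide from a 3,6-dihydro-2-pyranone to a diene. The ring of the reactant has six atoms: O1, C2, C9, C6, C3 and C4. C2 is a stereocentre; it bears the methyl group and one hydrogen, and it is bonded to the ring oxygen O1 and to the alkene carbon C9. C9 bears one hydrogen and is joined to C6 by the double bond of the ring. C6 bears the cyclopentyl group, and its remaining ring neighbour is C3, a methylene carbon with two hydrogens. C3 is bonded to C4, the carbonyl carbon of the ester group, and C4 is bonded to O1, which completes the ring. C3-C4 breaks. C2-O1 breaks. The ring thus comes apart into two molecules. O1-C4 rises to a double bond, and C4 now bears two doubly bonded oxygens, O1 and the former carbonyl oxygen, as carbon dioxide. C3-C6 rises to a double bond. C9-C2 rises to a double bond. C6-C9 drops to a single bond. In the diene `[CH2:3]=[C:6](/[CH:9]=[CH:2]/C)C1CCCC1`, C3 is a terminal methylene carbon, C6 still bears the cyclopentyl group, and C2 bears the methyl group and one hydrogen as an alkene carbon, no longer a stereocentre, with the methyl group and C6 trans across the new double bond. Gas phase, electronic energies, barriers from the reactant at its lowest located minimum; the geometries come from B3LYP-D3(BJ)/def2-SVP. From M06-2X/def2-TZVP to ωB97M-V/def2-TZVP this step's barrier goes from 40.3 kcal/mol to 38.7 kcal/mol: by -1.6 kcal/mol. Of its class 476 steps are computed alike: for them that move has a median of -1.4 kcal/mol, and eight of ten lie between -1.8 kcal/mol and -0.9 kcal/mol: this step lies inside that span. The barrier at M06-2X/def2-TZVP with the class's median added came within 0.5 kcal/mol of the barrier at ωB97M-V/def2-TZVP in eight of ten or more of these steps: allow for as much on a next step of the class. This step's own sum, 38.9 kcal/mol, misses its barrier at ωB97M-V/def2-TZVP by 0.2 kcal/mol: within the allowance.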